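I start at the bond that turns, and I have two of them to read. The first sits in `[c:7]12[c:4]([c:8]([nH]c1ccc[cH:6]2)-[c:9]1sccc1)-[n:3]1[c:1]([CH3:2])cc([n:5]1)C`, case A. The second sits in `c1cc(-c2n[c:12](-[c:10]3ccc(cc3)F)[c:16]([n:15]2[CH2:13]OC)-[c:11]2[n:14]cnc3[nH]cn[c:17]23)ccc1`, case B. In each the step is the passage of two joined aromatic rings through a common plane. Each axis leaves a five-membered ring. That is what they share. In case A the axis runs from a ring nitrogen of a pyrazole to a carbon of the five-membered ring of an indole. In case B it runs from carbon to carbon, from an imidazole into the six-membered ring of a purine. Both geometries and energies were obtained with OrbMol v2, which is a neural network potential. I take case A now. Of the four atoms beside the axis of case A, C1 bears a methyl group, N5 is bare, C8 bears an aryl ring and C7 belongs to a fused ring. The methyl group at the ring carbon C1 holds H2, and H6 sits on the benzene ring of the indole. The aryl ring on C8 is a thiophene. At the saddle point C1 of case A faces C7 and N5 faces C8. The twist about N3-C4 of case A moves from about 85° through 1° in the transition structure to about 80°. On the edge where C1 of case A faces C7, the closest contact at the transition state is H2···H6 at 1.97 Å. The group joined through C8-C9 of case A turns as well. Barriers count from the first minimum, in gas-phase electronic energy. I read a climb of 14.1 kcal/mol to the saddle point for case A. A single starting conformer stands behind each barrier. The end minus the start of case A comes to 0.1 kcal/mol, and the two count as level. The potential stands in for ωB97M-V with def2-TZVPD. I move to case B. Around C16-C11 of case B, C12 bears an aryl ring, N15 bears a methylene carbon, N14 is bare and C17 belongs to a fused ring. That methylene carbon holds H13 and carries a methoxy group. The aryl ring on C12 is a fluorophenyl ring. In the flat form of case B N15 lines up with N14, and C12 with C17. The angle between the two ring planes of case B reads 4° at the transition state, against about 45° in the form it leaves and about 45° in the form it reaches. Where N15 of case B passes N14, H13···N14 closes to 2.16 Å in the transition structure. The group joined through C12-C10 of case B turns as well. Here I note a climb of 7.6 kcal/mol to the saddle point for case B. The second minimum of case B sits 1.4 kcal/mol above the first. Each molecule has a single computed saddle point here, and others may exist. Now I set the two climbs side by side. Case A has the higher barrier, 6.5 kcal/mol above that of case B. I look back at the drawings, with an indole and a pyrazole in one and a purine and an imidazole in the other. These are different molecules, so a gap in barrier need not come from the axis alone.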